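Two small molecules go in, and the groups on them can be read straight off the drawing. One is `O=[C:2]=[CH2:8]`: C8 is a methylene end bearing two hydrogens, it is double-bonded to C2, and C2 is double-bonded to an unlabelled oxygen. The other is `CSC=[C:7]=[O:3]`: C7 stands between O3 and a carbon that bears one hydrogen and a sulfur, and that sulfur carries a methyl group. The sulfur therefore sits one atom away from the reacting carbon C7, while C2 and C8 carry no group beyond the oxygen on C2 and the two hydrogens on C8. The whole reaction as drawn is `O=[C:2]=[CH2:8].CSC=[C:7]=[O:3]>>CS/C=[C:7]1/[CH2:8][C:2](=O)[O:3]1`. As drawn, from left to right, this step is a [2+2] cycloaddition of two ketenes to a 4-alkylidene beta-lactone (the diketene type).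

Each molecule gives up one double bond. From the plain ketene it is the carbon-carbon bond C8-C2, and from the sulfur-bearing ketene it is the carbon-oxygen bond C7-O3. Two bonds form, and each runs between the two molecules: C8-C7 joins the methylene end to the central carbon of the sulfur-bearing ketene, and C2-O3 joins the central carbon of the plain ketene to the oxygen of the sulfur-bearing one. In the same step C8-C2 drops to a single bond and C7-O3 drops to a single bond. What is new in `CS/C=[C:7]1/[CH2:8][C:2](=O)[O:3]1` is a four-membered ring of C7, C8, C2 and O3. C2 now bears O3 beside its carbonyl oxygen, and C7 bears O3 and C8 in the ring and, outside it, the double bond to the sulfur-bearing carbon.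

Counted from the separated molecules: electronic energies, gas phase, geometries from B3LYP-D3(BJ)/def2-SVP throughout. The barrier of this step: 18.7 kcal/mol at B3LYP-D3(BJ)/def2-SVP; 21.1 kcal/mol at B3LYP-D3(BJ)/def2-TZVP; the move, +2.4 kcal/mol. The 266 steps of its class computed alike show +2.5 kcal/mol in the median for that change, eight of ten between +1.2 kcal/mol and +3.4 kcal/mol: this step lies inside that span. A next step of this class computed alike: its barrier at B3LYP-D3(BJ)/def2-SVP plus the class's median, give or take 1.3 kcal/mol, is what to expect at B3LYP-D3(BJ)/def2-TZVP: it held in eight of ten or more of these steps. On this step itself 18.7 kcal/mol with the median added gives 21.2 kcal/mol, 0.1 kcal/mol from the 21.1 kcal/mol at B3LYP-D3(BJ)/def2-TZVP: within that allowance.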